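`Clc1ccc([N:5]=[N+:3]=[N-:4])cc1.c1coc([C:7]#[CH:2])n1`

Let us write up what has to be made and what has to be broken: two new bonds, N5-C7 and N4-C2, and nothing marked as breaking, in the reaction `Clc1ccc([N:5]=[N+:3]=[N-:4])cc1.c1coc([C:7]#[CH:2])n1>>Clc1ccc(-[n:5]2[n:3][n:4][cH:2][c:7]2-c2ncco2)cc1`. N5 is the azide nitrogen that carries the aromatic ring with chlorine opposite it; N3 is the central nitrogen with the formal plus charge; N4 is the terminal nitrogen with the formal minus charge. On the other molecule, C7 and C2 are joined by the triple bond. C7 bears the ring that holds oxygen and nitrogen, and C2 bears a hydrogen. Each new bond joins one end of the azide chain to one end of the triple bond: N5 goes to C7, N4 goes to C2. N3-N4 and C7-C2 remain on the board as links between their atoms. Across the arrow we walk round the new ring from N5 to N3, N4, C2, C7 and back to N5. The aromatic ring with chlorine stays on N5, and the ring with oxygen stays on C7, so these two groups end up on neighbouring atoms. The product holds a five-membered ring with three nitrogens and two carbons.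

The step drawn here, read from left to right, is a 1,3-dipolar cycloaddition of an azide to an alkyne.

Some things are still open on this board, and we ask each one where we reach it. Two conventions go up now, ahead of any height or distance. Unless the sentence names something else, read every energy as electronic energy at B3LYP-D3(BJ)/def2-SVP in the gas phase and every barrier as measured from the complex of the two partners. By bond order is meant the Wiberg bond order in the IAO basis, by charge the IAO charge. The path runs in one stage. We walk it from the reactant end, with our chalk on two pairs of atoms.

What do N5-C7 and N4-C2 measure on the way up? Once 25% of the stretch of the path in which the bonds change lies behind, the electronic energy at B3LYP-D3(BJ)/def2-SVP in the gas phase has come to 20.9 kcal/mol above the complex of the two partners; N5-C7 measures 2.32 Å (bond order 0.19), N4-C2 measures 2.11 Å (0.30).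

Where does the transition state lie? The transition state lies at 28% of the stretch of the path in which the bonds change. How high does that saddle point stand? The calculation finds a barrier that comes to 21.1 kcal/mol in electronic energy above the complex of the two partners at B3LYP-D3(BJ)/def2-SVP in the gas phase. Beside it we write a barrier that comes to 24.7 kcal/mol in electronic energy above the complex of the two partners at ωB97M-V/def2-TZVP//B3LYP-D3(BJ)/def2-SVP in the gas phase. How far have the two forming bonds come at that saddle point? The two forming bonds have made 22% of their change in bond order at the transition state, on average: by that measure (under 40% early, over 60% late) it is early; where it lies on the way, in per cent of the stretch, is another measure.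

Past the saddle, we return to N5 and C7, and to N4 and C2. Once 52% of the stretch of the path in which the bonds change lies behind, the electronic energy at B3LYP-D3(BJ)/def2-SVP in the gas phase has come to 10.3 kcal/mol above the complex of the two partners; N5-C7 measures 2.08 Å (bond order 0.48), N4-C2 measures 1.73 Å (0.79).

At 52% of that stretch the path is not yet at its end: the energy there lies 72.8 kcal/mol above the minimum at the product end of the path. The calculation gives a reaction energy of -62.5 kcal/mol in electronic energy between the minima at the two ends of the path at B3LYP-D3(BJ)/def2-SVP in the gas phase.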